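On the board, top line: `C=[C:11]=[N:8][CH:13]=[C:7]=N>>[H]/N=[C:7]1/[C:11](=C)[N:8]=[CH:13]1`. Bottom line: `N[C:6](/[N:2]=[CH:12]/[NH2:1])=[C:3](N)N>>N/[C:6](=[N:2]/[C-:12]=[NH2+:1])[CH:3](N)N`.

We take the top line and call it the first reaction. What goes in is one open chain of six heavy atoms, `C=[C:11]=[N:8][CH:13]=[C:7]=N`. Reading from the left, a methylene end is doubly bonded to C11, and C11 is doubly bonded again to N8, which gives a carbon with two double bonds in a row. N8 carries a single bond to C13, the one carbon of the chain with a single hydrogen on it. C13 is doubly bonded to C7, and C7 is doubly bonded to a terminal nitrogen that bears a hydrogen, which makes another cumulated unit. We count the bonds to hydrogen while we are here: two on the methylene end, one on C13, one on the terminal nitrogen, four by our count.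

The two carbons that each hold two double bonds, C11 and C7, stand three bonds apart along the chain, with N8 and C13 between them. The one new bond is C7-C11, which forms and closes the chain on itself. The reacting atoms C7, C11, N8 and C13 form a ring of four atoms. Around that ring the drawn bonds shift: C13-C7 drops to a single bond, C13-N8 rises to a double bond, N8-C11 drops to a single bond. Nothing breaks outright and no atom leaves. What stands at the end, `[H]/N=[C:7]1/[C:11](=C)[N:8]=[CH:13]1`, is a four-membered ring of three carbons and one nitrogen. It has one double bond inside it, between N8 and C13, and two exocyclic ones: C11 keeps its methylene group, and C7 keeps its imine nitrogen with the hydrogen. All four bonds to hydrogen are where they were.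

All barriers here stand at ωB97M-V/def2-TZVP on geometries from B3LYP-D3(BJ)/def2-SVP in the gas phase; each barrier is counted from the minimum at the reactant end of the path. Zero-point and thermal terms come from a frequency calculation at B3LYP-D3(BJ)/def2-SVP, at 298.15 K. The barrier of the first reaction, kind by kind, in kcal/mol: 35.4 (electronic energy), 34.8 (with zero-point energy), 34.2 (enthalpy), 35.6 (free energy, harmonic, 1 atm), 35.5 (free energy, low modes after Grimme, 1 M).

Now the bottom line, the second reaction. Again one molecule goes in, `N[C:6](/[N:2]=[CH:12]/[NH2:1])=[C:3](N)N`, and it is covered in amino groups. C3 is an alkene carbon with two amino groups, doubly bonded to C6. C6 bears a third amino group and a single bond to N2. N2 is doubly bonded to C12, and C12 carries the hydrogen H12 and the fourth amino group, whose nitrogen is N1. N1, C12 and N2 make up an amidine unit. The bonds to hydrogen are two on each of the four amino groups and the one from C12 to H12, nine by our count.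

H12 is the atom that travels. C12-H12 breaks and C3-H12 forms, a hydrogen passed from carbon to carbon across the chain. Five of the six named atoms, C12, N2, C6, C3 and H12, form a ring at the transition state, and N1 stands outside it, joined to the ring by a bond that changes too. The drawn double bonds move along: C6-C3 drops to a single bond, C6-N2 rises to a double bond, C12-N2 drops to a single bond, N1-C12 rises to a double bond. At the end, `N/[C:6](=[N:2]/[C-:12]=[NH2+:1])[CH:3](N)N`, C3 is a saturated carbon with the former H12, two amino groups and the single bond to C6. C6 now sits in an amidine unit of its own, with its amino group and N2. C12 has no hydrogen left and is drawn with a negative formal charge, and N1 next to it is drawn with a positive one. The product is an open chain like the reactant, and the formal charges are there at the end that were not there at the start.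

The barrier of the second reaction, kind by kind, in kcal/mol: 39.2 (electronic energy), 36.2 (with zero-point energy), 35.8 (enthalpy), 36.9 (free energy, harmonic, 1 atm), 36.7 (free energy, low modes after Grimme, 1 M). From 1 atm to 1 M neither free-energy barrier moves: in each reaction one species becomes one saddle point. The low modes' treatment after Grimme moves the first reaction's barrier by -0.1 and the second's by -0.2 kcal/mol in the last step, apart from the standard state.

Reading the two lists of bonds off the board, one or more of the bonds that form or break in the second reaction end at a hydrogen atom, in the first reaction none does; both start from one molecule and end as one. Much else on the board sets them apart. The first reaction's chain has no amino group and two cumulated units, while the second reaction's chain has four amino groups and no cumulated carbon. The first reaction ends in a ring that stays, the second in an open chain with a pair of formal charges. One has a single new bond between two carbons, and the other trades one bond to hydrogen for another. Alike are the shuffling of double bonds along a backbone of carbon and nitrogen, a nitrogen among the ring atoms at each transition state, and the count of atoms: nothing is added and nothing is expelled.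

For the ring closure and the hydrogen shift the calculation finds that the second reaction's barrier is the higher in both: by 3.8 kcal/mol in electronic energy and by 1.2 kcal/mol in free energy (low modes after Grimme, 1 M), a gap narrower by 2.6 kcal/mol. Computed for the ring closure and the hydrogen shift alike, with zero-point energy the second reaction's barrier changes by -3.0 and the first reaction's by -0.6 kcal/mol: the lower step, by 2.4 kcal/mol, is the second reaction's. We counted four bonds to hydrogen on the top drawing and nine on the bottom one, and in the computed spectra above 2,500 cm-1 the first reaction has four modes in the reactant and four at the saddle point, the second nine and eight; in both the first count equals the number of bonds to hydrogen atoms; in the second reaction one bond to hydrogen breaks, C12-H12, and one such mode is missing at the saddle point; in the first reaction none breaks and none is missing. Divided at the same wavenumber, the first reaction's zero-point step has -0.1 from the modes above 2,500 cm-1 and -0.5 kcal/mol from all other modes together, the second's -4.3 and +1.3 kcal/mol: the part of the modes above 2,500 cm-1 is the lower in the second reaction, by 4.2 kcal/mol. In our pair of ring closure and hydrogen shift, as in 79 of 100 pairs of this kind, the reaction with a hydrogen among the atoms whose bonds form or break has the lower zero-point step. In the second reaction the bond to hydrogen that is being broken has lost its stiff stretch at the saddle point: that motion has become the way over the barrier; half a quantum of a stretch near 3,000 cm-1, some 4 kcal/mol, is no longer there to be paid. Turning to the chain that closes to a ring of four, among the 2,894 reactions from one molecule with no hydrogen among the atoms whose bonds form or break, whose changing bonds close a ring of four, the zero-point step has a median of -1.9 and its first and last tenth at -3.3 and -0.8 kcal/mol: the first reaction's, -0.6 kcal/mol, lies above the last. And for the hydrogen that leaves one carbon for another, the second reaction's zero-point step, -3.0 kcal/mol, lies between the first and the last tenth of the 830 reactions from one molecule, where a hydrogen goes from carbon to carbon: median -3.7, first and last tenth -5.2 and -2.7 kcal/mol.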